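Problem. For the reaction `C[N:1]=[CH2:5].C=[CH:4][NH:7]C>>C=[C:4]=[N:7]C.C[NH:1][CH3:5]`, how high is the barrier and what is the reaction energy? The convention of the answer: energies are given in electronic energy at B3LYP-D3/TZVP in the gas phase, unless something else is named, and a barrier is counted from the separate reactants, each as the data set optimised it on its own. The energies are the RGD1 data set's own, at B3LYP-D3/TZVP; the set assigned the saddle point to this reaction with a trained classifier and reports no path followed from it at a DFT level; bond orders and charges are ours, at B3LYP-D3(BJ)/def2-SVP on the data set's geometries.

Solution. The imine `C[N:1]=[CH2:5]` has a double bond between N1 and C5. Its partner `C=[CH:4][NH:7]C` has a hydrogen, H7, on the nitrogen N7, and a hydrogen, H4, on the neighbouring carbon C4, which also holds a double bond to a terminal methylene group. On the product side stand `C=[C:4]=[N:7]C` and `C[NH:1][CH3:5]`. Here the former H7 sits on C5 and the former H4 sits on N1, while C4 and N7 have no hydrogen left.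

Reading the two sides against each other gives the list of bonds. C5-H7 forms and N1-H4 forms. H7-N7 breaks and H4-C4 breaks. N7-C4 rises to a double bond, and C5-N1 drops to a single bond. The six atoms N1, C5, H7, N7, C4 and H4 are joined in a closed loop by these six bonds, so the reacting atoms form a six-membered ring at the transition state, in which two hydrogens change hands.

What has to be asked of the saddle point? Where do the two hydrogens sit between their old and new partners, are the two transfers equally advanced, and does the saddle point stand nearer to one side?

For the positions of the hydrogens, the calculation gives 1.38 Å for C5-H7 and 1.20 Å for N1-H4 and 1.27 Å for H7-N7 and 1.43 Å for H4-C4 at the transition state.

The extent of change needs a definition: by bond order is meant the Wiberg bond order in the IAO basis, by charge the IAO charge, at B3LYP-D3(BJ)/def2-SVP on the data set's geometries. For the hydrogen H7 the calculation finds that H7-N7 has made 47% of its change in bond order at the transition state, and C5-H7 has made 46% of its change in bond order. For the hydrogen H4 it finds that H4-C4 has made 63% of its change in bond order, and N1-H4 has made 62% of its change in bond order. On the two new bonds, N1-H4 is further along than C5-H7 at the transition state; on the two bonds that break, at the transition state, H7-N7 is less advanced than H4-C4. How even is the change over the ring? The calculation gives a synchronicity of 0.90 at the transition state. The two skeletal bonds of the ring show an N7-C4 bond order of 1.47 at the transition state and a C5-N1 bond order of 1.31.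

Where does the saddle point stand between the two sides? By the calculation, the four forming and breaking bonds have made 55% of their change in bond order on average, and the saddle point is central.

Now the energies. How high is the climb with four bonds to hydrogen changed at once? The calculation gives a barrier of 54.7 kcal/mol in electronic energy at B3LYP-D3/TZVP in the gas phase (above the separate reactants, each as the data set optimised it on its own). For the balance of the two sides it gives a reaction energy of 6.8 kcal/mol in electronic energy at B3LYP-D3/TZVP in the gas phase (between the molecules of the two sides, each as the data set optimised it on its own). For the back reaction it gives a 47.9 kcal/mol reverse barrier in electronic energy at B3LYP-D3/TZVP in the gas phase (above the separate products, each as the data set optimised it on its own).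

In short: a barrier of 54.7 kcal/mol in electronic energy at B3LYP-D3/TZVP in the gas phase (above the separate reactants, each as the data set optimised it on its own); a reaction energy of 6.8 kcal/mol in electronic energy at B3LYP-D3/TZVP in the gas phase (between the molecules of the two sides, each as the data set optimised it on its own).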